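The reactant side holds a single molecule, an acetamide whose nitrogen carries a propargyl group: a methylene carbon joined on one side to the amide nitrogen and on the other to a terminal alkyne. The whole step is drawn as `C#[C:1][CH2:3][NH:9]C(C)=O>>[H]/[C-:3]=[NH+:9]/C(C)=O.C#[CH:1]`. Three bonds form or break: C1-H3 forms, while C3-H3 and C3-C1 break, and acetylene leaves a carbon bound to the acylated nitrogen.

For the acetylene and the nitrogen-bearing fragment, at the product end of the path the product molecules lie side by side in one complex.

In the order reactant end of the path, transition state, product end, the bonds that change have these Wiberg orders (IAO basis, at B3LYP-D3(BJ)/def2-SVP): C1-H3 0.00, 0.37, 0.90; C3-H3 0.90, 0.56, 0.04; C3-C1 1.05, 0.42, 0.03; C3-N9 0.98, 1.42, 1.62.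

C3-C1 is the link between the methylene carbon and the inner alkyne carbon, and C3-H3 is a bond of that same methylene carbon to one of its hydrogens; among the bonds that form or break the one furthest along at the transition state is C3-C1, which breaks, at 62% of its change in bond order; the one least far along is C3-H3, which breaks, at 40%.

A synchronicity of 1 would mean that the bonds that form or break (C1-H3, C3-H3 and C3-C1) have all gone through the same share of their change in bond order at the transition state; it is 0.85, and the bonds that only change their order are not counted in it.

In the mode that belongs to the single imaginary frequency of 1349i cm-1 at the transition state, C1-H3 has the largest share of the stretching of the three forming and breaking bonds: 70%.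

In e, and once more in the order reactant end of the path, transition state, product end, the named atoms bear these IAO charges, at B3LYP-D3(BJ)/def2-SVP: N9 -0.33, -0.24, -0.21; C3 -0.15, -0.16, -0.23; H3 0.19, 0.23, 0.20; C1 -0.04, -0.27, -0.18.

C1 is the inner carbon of the alkyne, triply bonded to the terminal carbon throughout the drawing and attached to the methylene group in the reactant; among the named atoms C1 has become more negative by 0.23 e on the way to the transition state, more than any other.

Added up over the changing bonds that end at one atom, the Wiberg orders at the reactant end of the path, at the transition state and at the product end come to: C1 (C1-H3 and C3-C1): 1.05, 0.79, 0.93, lowest at the transition state.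

For the release of acetylene from the propargyl amide, the calculation finds a barrier of 92.1 kcal/mol in electronic energy above the minimum at the reactant end of the path at ωB97M-V/def2-TZVP//B3LYP-D3(BJ)/def2-SVP in the gas phase.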